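Let's put the reaction on the board: `CO[C@@H:7]1[C:3](=O)[CH:6]=[C:1]1c1ccncc1>>CO/[CH:7]=[C:1](\c1ccncc1)[CH:6]=[C:3]=O`. The ring on the left has four atoms, all carbon. C7 carries the methoxy group and one hydrogen, and it is bonded to the carbonyl carbon C3 on one side and to C1 on the other. C1 carries the pyridyl group and is double-bonded to C6, which bears one hydrogen and closes the ring to C3. On the right the ring is gone, and the methoxy group is still on C7 and the pyridyl group still on C1. Reading across, C3-C7 breaks, C6-C1 drops to a single bond, and C3-C6 and C1-C7 each rise to a double bond. The step drawn here, read from left to right, is an electrocyclic ring opening of a cyclobutenone to a vinylketene.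

How high is the saddle point on the way across? And how many numbers can we honestly call the barrier of this one saddle point? We need a convention before we can quote anything: energies are given in electronic energy at ωB97M-V/def2-TZVP//B3LYP-D3(BJ)/def2-SVP in the gas phase and a barrier is counted from the reactant at its lowest located minimum, unless something else is named. On that footing the step has a barrier of 25.2 kcal/mol above the reactant at its lowest located minimum, in electronic energy at ωB97M-V/def2-TZVP//B3LYP-D3(BJ)/def2-SVP in the gas phase.

Let's now walk through the kinds of energy, beginning from that bare electronic value. Zero-point energy is the vibrational energy that a molecule keeps even in its lowest vibrational state. With that term included, we write a barrier of 23.5 kcal/mol above the reactant at its lowest located minimum, in electronic energy with zero-point energy at ωB97M-V/def2-TZVP//B3LYP-D3(BJ)/def2-SVP in the gas phase. Next on the board comes a barrier of 23.6 kcal/mol above the reactant at its lowest located minimum, in enthalpy at ωB97M-V/def2-TZVP//B3LYP-D3(BJ)/def2-SVP in the gas phase. Moving on, the calculation gives a barrier of 23.2 kcal/mol above the reactant at its lowest located minimum, in free energy (harmonic, 1 atm) at ωB97M-V/def2-TZVP//B3LYP-D3(BJ)/def2-SVP in the gas phase. Giving the low modes their own treatment, we have a barrier of 23.4 kcal/mol above the reactant at its lowest located minimum, in free energy (low modes after Grimme, 1 atm) at ωB97M-V/def2-TZVP//B3LYP-D3(BJ)/def2-SVP in the gas phase. The standard state remains to be looked at. The harmonic treatment comes to a barrier of 23.2 kcal/mol above the reactant at its lowest located minimum, in free energy (harmonic, 1 M) at ωB97M-V/def2-TZVP//B3LYP-D3(BJ)/def2-SVP in the gas phase. The treatment of the low modes comes to a barrier of 23.4 kcal/mol above the reactant at its lowest located minimum, in free energy (low modes after Grimme, 1 M) at ωB97M-V/def2-TZVP//B3LYP-D3(BJ)/def2-SVP in the gas phase.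

What happens when the structures stay as they are and the method changes? Here we write the row across the board: level after level on the same structures (the saddle point and the minima on both sides, from B3LYP-D3(BJ)/def2-SVP), the barrier in electronic energy above the reactant at its lowest located minimum in the gas phase reads 21.5 kcal/mol at B3LYP-D3(BJ)/def2-SVP, 22.6 kcal/mol at PBE0-D3(BJ)/def2-TZVP, 25.7 kcal/mol at ωB97X-D/6-311+G(d,p), 25.1 kcal/mol at ωB97X-D/def2-TZVP and 25.2 kcal/mol at ωB97M-V/def2-TZVP. Now we take each entry in turn. To begin, set against B3LYP-D3(BJ)/def2-SVP, PBE0-D3(BJ)/def2-TZVP//B3LYP-D3(BJ)/def2-SVP raises the barrier, counted from the reactant at its lowest located minimum, by 1.1 kcal/mol; both barriers are in electronic energy in the gas phase. Next, set against B3LYP-D3(BJ)/def2-SVP, ωB97X-D/6-311+G(d,p)//B3LYP-D3(BJ)/def2-SVP raises the barrier, counted from the reactant at its lowest located minimum, by 4.2 kcal/mol; both barriers are in electronic energy in the gas phase. And then, set against B3LYP-D3(BJ)/def2-SVP, ωB97X-D/def2-TZVP//B3LYP-D3(BJ)/def2-SVP raises the barrier, counted from the reactant at its lowest located minimum, by 3.6 kcal/mol; both barriers are in electronic energy in the gas phase.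

Where does the step lead? The path has a reaction energy of -0.3 kcal/mol between the minima at the two ends of the path, in electronic energy at ωB97M-V/def2-TZVP//B3LYP-D3(BJ)/def2-SVP in the gas phase. It also has a reaction energy of -2.6 kcal/mol between the minima at the two ends of the path, in electronic energy at B3LYP-D3(BJ)/def2-SVP in the gas phase.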